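Does swapping a difluoromethyl group on an imine for a dimethoxymethyl group change how this double hydrogen transfer from ammonia borane goes?

Start with the drawing: `[BH3-:6][NH3+:3].C/[N:7]=[CH:5]/CC(F)F>>[BH2:6][NH2:3].C[NH:7][CH2:5]CC(F)F`. The reacting atoms of the imine are C5 and N7. N7 carries a methyl group and C5 carries a methylene group. That methylene bears the varied group, difluoromethyl in `C/[N:7]=[CH:5]/CC(F)F` and dimethoxymethyl in `C/[N:7]=[CH:5]/CC(OC)OC`. The other partner, `[BH3-:6][NH3+:3]`, stands in both reactions. H6 goes from B6 to C5 and H3 goes from N3 to N7: H6-C5 forms, H3-N7 forms, B6-H6 breaks and H3-N3 breaks. The varied group stands on no reacting atom but on an atom next to one.

The forecaster reasoned that the two fluorines would pull on C5 through the saturated chain and make it more electrophilic. It expected the two oxygens to pull less strongly. The hydride delivery should be the more demanding part of the transfer. The forecaster thought that N7 would become a weaker base, and that this would count for less than the change at C5. The difluoromethyl member should have the lower barrier. The forecaster reasoned that a saturated carbon would insulate the group, and that the gap between the two barriers should stay small.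

The level is ωB97M-V/def2-TZVP//B3LYP-D3(BJ)/def2-SVP in the gas phase and the energies are given in electronic energy, unless something else is named; a barrier is counted from the separated molecules. On the order of the two barriers, the blind forecast that the difluoromethyl member would have the lower barrier does not hold: the barrier in electronic energy above the separated molecules at ωB97M-V/def2-TZVP//B3LYP-D3(BJ)/def2-SVP in the gas phase for the dimethoxymethyl member, 11.1 kcal/mol, is lower than that for the difluoromethyl member, 12.2 kcal/mol. The blind forecast of 1.2 kcal/mol for the gap by which the difluoromethyl member would lie below the other, both barriers taken in electronic energy above the separated molecules at ωB97M-V/def2-TZVP//B3LYP-D3(BJ)/def2-SVP in the gas phase, came out 2.3 kcal/mol too large. Stated from one member to the other, the barrier in electronic energy above the separated molecules at ωB97M-V/def2-TZVP//B3LYP-D3(BJ)/def2-SVP in the gas phase of the dimethoxymethyl member lies 1.1 kcal/mol below that of the difluoromethyl member.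

Now look inside each transition state. The bond orders are of Wiberg's kind, in the IAO basis and the charges are IAO charges, at B3LYP-D3(BJ)/def2-SVP. The transition state is early in both members. The methylene on C5 carries the varied group. The bonds to ask about now are the two that carry H6. B6-H6 and H6-C5 are about equally far along at the transition state of the difluoromethyl member. For the two that carry H3, at the transition state of the difluoromethyl member, H3-N3 and H3-N7 are about equally far along. Turning to the other member, at the transition state of the dimethoxymethyl member, H3-N7, H6-C5, H3-N3 and B6-H6 are about equally far along.

Across the pair, the two members are about the same in the mean share of their change in bond order that the four forming and breaking bonds have made, the charge on H3, the charge on N3, the charge on B6, the charge on H6, the charge on C5 and the synchronicity, all at the transition state. That leaves N7, where the charge on N7 at the transition state of the difluoromethyl member, -0.40 e, is more negative than that at the transition state of the dimethoxymethyl member, -0.37 e. At the end of the step, the reaction energy in electronic energy between the separate, relaxed molecules of the two sides at ωB97M-V/def2-TZVP//B3LYP-D3(BJ)/def2-SVP in the gas phase for the difluoromethyl member, -29.0 kcal/mol, and that for the dimethoxymethyl member, -29.2 kcal/mol, are about the same. Finally, the barrier in electronic energy above the separated molecules at B3LYP-D3(BJ)/def2-SVP in the gas phase for the dimethoxymethyl member, 1.8 kcal/mol, is lower than that for the difluoromethyl member, 3.4 kcal/mol.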